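Notes to self on this ring, so I can read it again cold. In `C[C@@:4]1(c2ccc(Cl)cc2)[CH:1]=[CH:6][CH2:5][S:8]1(=O)=O` the five-membered ring holds S8, C4, C1, C6 and C5. S8 carries two oxygens and is bonded to both C4 and C5. C4 is quaternary: besides its ring bonds to S8 and C1 it bears a methyl group and a para-chlorophenyl group. C5 is a methylene with two hydrogens. C1 and C6 each carry one hydrogen and share the ring double bond, and they lie between C4 and C5 on the side of the ring away from S8.

The whole change is `C[C@@:4]1(c2ccc(Cl)cc2)[CH:1]=[CH:6][CH2:5][S:8]1(=O)=O>>C/[C:4](c1ccc(Cl)cc1)=[CH:1]\[CH:6]=[CH2:5].O=[S:8]=O`. C4-S8 breaks and C5-S8 breaks, and S8 leaves with its two oxygens as sulfur dioxide, `O=S=O`. C1-C6 drops to a single bond, C4-C1 rises to a double bond and C6-C5 rises to a double bond, so the ring opens to a diene. Both paths change exactly these bonds. C5 ends up as a methylene end with two identical hydrogens, while C4 keeps two different groups, so only the double bond at C4 can have two geometries. That is the fork. The E-alkene path ends in `C=C/C=C(\C)c1ccc(Cl)cc1`, and the Z-alkene path ends in `C=C/C=C(/C)c1ccc(Cl)cc1`.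

From the structures alone, one would expect the two ring ends to turn in a coupled way as S8 leaves. One group on each end should swing inward toward the forming diene. The forecaster reasoned that this choice would be trivial at C5 with its two hydrogens. At C4 the methyl group or the chlorophenyl group would have to go inward. On the E-alkene path the methyl group should turn inward and the chlorophenyl group should swing outward. On the Z-alkene path the aryl ring would have to turn inward toward the inner hydrogen on C5 and the departing sulfur dioxide. The forecaster thought that the aryl ring would also have to twist against the diene chain there. The methyl group was expected to tolerate the inward position. The forecaster expected that the E-alkene path would have the lower barrier.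

Energies are given in electronic energy at ωB97M-V/def2-TZVP//B3LYP-D3(BJ)/def2-SVP in the gas phase, unless something else is named, and a barrier is counted from the reactant at its lowest located minimum. On the barriers, the blind forecast that the E-alkene path would have the lower barrier does not hold: the barrier in electronic energy above the reactant at its lowest located minimum at ωB97M-V/def2-TZVP//B3LYP-D3(BJ)/def2-SVP in the gas phase on the E-alkene path, 32.3 kcal/mol, and that on the Z-alkene path, 31.8 kcal/mol, are about the same.

Next, what does each saddle point look like? The two bonds to S8 are the ones to inspect. On the E-alkene side, C4-S8 at the E-alkene transition state, 2.47 Å, is longer than C5-S8, 2.27 Å. The Z-alkene structure has its own pair of distances: C5-S8 at the Z-alkene transition state, 2.23 Å, is shorter than C4-S8, 2.49 Å.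

Back to the two barriers, with both structures now in view: the barrier in electronic energy above the reactant at its lowest located minimum at ωB97M-V/def2-TZVP//B3LYP-D3(BJ)/def2-SVP in the gas phase of the Z-alkene path and that of the E-alkene path lie 0.5 kcal/mol apart, which counts as about the same. The Z-alkene path and the E-alkene path lie too close to name a winner.

What differs between the saddle points? Across the two paths, C5-S8 at the Z-alkene transition state, 2.23 Å, is shorter than that bond at the E-alkene transition state, 2.27 Å. A definition to keep handy for the next line: by bond order is meant the Wiberg bond order in the IAO basis, at B3LYP-D3(BJ)/def2-SVP. For the remaining measures at the saddle points, the two paths are about the same in the C4-S8 distance, the share of its change in bond order that C4-S8 has made and the share of its change in bond order that C5-S8 has made, all at the transition state. As for position along the path, the transition state is central in both paths.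

Turning to the separated products, the reaction energy in electronic energy between the separate, relaxed molecules of the two sides at ωB97M-V/def2-TZVP//B3LYP-D3(BJ)/def2-SVP in the gas phase on the E-alkene path, 14.3 kcal/mol, and that on the Z-alkene path, 14.0 kcal/mol, are about the same. One last pair to keep beside these: the barrier in electronic energy above the reactant at its lowest located minimum at B3LYP-D3(BJ)/def2-SVP in the gas phase on the E-alkene path, 17.7 kcal/mol, and that on the Z-alkene path, 17.9 kcal/mol, are about the same.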